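Two methyl groups stand in the drawing `C[C:2]1=[CH:7]C[CH:6]=[CH:1]1.C[N:8]=[O:4]>>C[C:2]1=[CH:1][C@@H:6]2C[C@H:7]1[N:8](C)[O:4]2`: one on C2 of the five-membered ring, one on N8. As drawn, from left to right, this step is a hetero-Diels-Alder reaction of a diene with a heterodienophile. The diene `C[C:2]1=[CH:7]C[CH:6]=[CH:1]1` has C7-C2 and C1-C6 drawn double, joined through the single bond C2-C1. Its ends are C7 and C6, each bearing one hydrogen and linked to the other through the ring's methylene carbon; the methyl group on C2 stands next to C7, and C1, next to C6, bears hydrogen. The heterodienophile `C[N:8]=[O:4]` is nitrosomethane, with N8 double-bonded to O4. Two bonds form, C7-N8 and C6-O4, and give the bridged bicycle `C[C:2]1=[CH:1][C@@H:6]2C[C@H:7]1[N:8](C)[O:4]2`, where C7 now bears nitrogen and C6 oxygen. C7-C2 drops to a single bond, C1-C6 drops to a single bond, N8-O4 drops to a single bond, and C2-C1 rises to a double bond. Measured from the separated molecules, the two barriers share one level, B3LYP-D3(BJ)/def2-SVP in the gas phase, which also gave geometries and harmonic frequencies; in this class two molecules meet at the saddle point. At absolute zero the vibrations still hold energy, the zero-point energy; its change up to the saddle point corrects the electronic barrier. This step's barrier goes from 3.4 kcal/mol in electronic energy to 6.0 kcal/mol with zero-point energy: by +2.6 kcal/mol. Counted over 630 of the class's steps, the correction has a median of +2.0 kcal/mol; the middle four fifths reach from +1.4 kcal/mol to +2.5 kcal/mol; the step told here lies over that range. With only the electronic barrier of a further step in hand: add 2.0 kcal/mol, keep 0.6 kcal/mol as margin; at least four of five counted steps lay inside. On this step the rule predicts 5.4 kcal/mol, the calculation finds 6.0 kcal/mol, 0.6 kcal/mol away, inside the margin; the margin is the greater distance from the median to an end of the range, so a step past the end nearer the median may still fall inside it. With the geometries unchanged, a better level, ωB97M-V/def2-TZVP, gives this step an electronic barrier of 12.7 kcal/mol.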